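In `C/[CH:2]=[CH:5]/[CH2:9][CH2:3]/[CH:1]=[CH:7]/c1ccccc1F>>C[C@@H:2]([CH:5]=[CH2:9])[C@H:7](c1ccccc1F)[CH:1]=[CH2:3]` the bond C2-C7 has to be made and the bond C9-C3 has to be broken. The step drawn here, read from left to right, is a Cope rearrangement.

Read along the chain of the reactant. C2 bears the methyl group and is double-bonded to C5. C7 bears the fluorinated benzene ring and is double-bonded to C1. C5 and C1 are linked through C9 and C3, so the new bond joins the two substituted ends of the chain. C5-C9 rises to a double bond and C3-C1 rises to a double bond, while C2-C5 drops to a single bond and C1-C7 drops to a single bond. In the product C9 and C3 are methylene ends, and C2 and C7 are neighbouring stereocentres as drawn.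

Where does the geometry come from? The saddle point and the minima on both sides were optimised at B3LYP-D3(BJ)/def2-SVP. At the saddle point the reacting atoms form a ring of six atoms, in a boat shape. Every other level below is a single point on these optimised structures. How high is the barrier, what is the reaction energy, and how far do the two numbers differ from level to level?

The level is B3LYP-D3(BJ)/def2-SVP in the gas phase, the energies are given in electronic energy and a barrier is counted from the reactant at its lowest located minimum, unless something else is named. For this step the calculation gives a 38.8 kcal/mol barrier at B3LYP-D3(BJ)/def2-SVP in the gas phase, in electronic energy, above the reactant at its lowest located minimum. Beside it stands a reaction energy of 6.4 kcal/mol at B3LYP-D3(BJ)/def2-SVP in the gas phase, in electronic energy, between the reactant and the product, each at its lowest located minimum.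

What does B3LYP-D3(BJ)/6-31G(d) give, with its other basis set? On those geometries the result is a 39.4 kcal/mol barrier at B3LYP-D3(BJ)/6-31G(d)//B3LYP-D3(BJ)/def2-SVP in the gas phase, in electronic energy, above the reactant at its lowest located minimum. For the two minima it is a reaction energy of 6.6 kcal/mol at B3LYP-D3(BJ)/6-31G(d)//B3LYP-D3(BJ)/def2-SVP in the gas phase, in electronic energy, between the reactant and the product, each at its lowest located minimum. From B3LYP-D3(BJ)/def2-SVP to B3LYP-D3(BJ)/6-31G(d)//B3LYP-D3(BJ)/def2-SVP the barrier, counted from the reactant at its lowest located minimum, moves by 0.6 kcal/mol: the two values count as about the same; both barriers are in electronic energy in the gas phase.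

The next functional is taken with the basis set of the optimisation, as ωB97X-D/def2-SVP. What comes out there? On the same geometries next comes a 48.0 kcal/mol barrier at ωB97X-D/def2-SVP//B3LYP-D3(BJ)/def2-SVP in the gas phase, in electronic energy, above the reactant at its lowest located minimum. The value for the two minima is a reaction energy of 5.4 kcal/mol at ωB97X-D/def2-SVP//B3LYP-D3(BJ)/def2-SVP in the gas phase, in electronic energy, between the reactant and the product, each at its lowest located minimum. From B3LYP-D3(BJ)/def2-SVP to ωB97X-D/def2-SVP//B3LYP-D3(BJ)/def2-SVP the barrier, counted from the reactant at its lowest located minimum, rises by 9.2 kcal/mol; both barriers are in electronic energy in the gas phase.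

And the same functional with another basis set, ωB97X-D/6-311+G(d,p)? Here the calculation arrives at a 46.6 kcal/mol barrier at ωB97X-D/6-311+G(d,p)//B3LYP-D3(BJ)/def2-SVP in the gas phase, in electronic energy, above the reactant at its lowest located minimum. Alongside it stands a reaction energy of 4.7 kcal/mol at ωB97X-D/6-311+G(d,p)//B3LYP-D3(BJ)/def2-SVP in the gas phase, in electronic energy, between the reactant and the product, each at its lowest located minimum. From B3LYP-D3(BJ)/def2-SVP to ωB97X-D/6-311+G(d,p)//B3LYP-D3(BJ)/def2-SVP the barrier, counted from the reactant at its lowest located minimum, rises by 7.8 kcal/mol; both barriers are in electronic energy in the gas phase.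

Two levels remain. What does M06-2X/6-31G(d) give? On those geometries the calculation finds a 46.7 kcal/mol barrier at M06-2X/6-31G(d)//B3LYP-D3(BJ)/def2-SVP in the gas phase, in electronic energy, above the reactant at its lowest located minimum. The minima on both sides are separated by a reaction energy of 5.7 kcal/mol at M06-2X/6-31G(d)//B3LYP-D3(BJ)/def2-SVP in the gas phase, in electronic energy, between the reactant and the product, each at its lowest located minimum. From B3LYP-D3(BJ)/def2-SVP to M06-2X/6-31G(d)//B3LYP-D3(BJ)/def2-SVP the barrier, counted from the reactant at its lowest located minimum, rises by 7.9 kcal/mol; both barriers are in electronic energy in the gas phase.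

What, finally, does ωB97M-V/def2-TZVP give? On the same geometries the calculation ends with a 46.9 kcal/mol barrier at ωB97M-V/def2-TZVP//B3LYP-D3(BJ)/def2-SVP in the gas phase, in electronic energy, above the reactant at its lowest located minimum. With it goes a reaction energy of 4.0 kcal/mol at ωB97M-V/def2-TZVP//B3LYP-D3(BJ)/def2-SVP in the gas phase, in electronic energy, between the reactant and the product, each at its lowest located minimum. From B3LYP-D3(BJ)/def2-SVP to ωB97M-V/def2-TZVP//B3LYP-D3(BJ)/def2-SVP the barrier, counted from the reactant at its lowest located minimum, rises by 8.1 kcal/mol; both barriers are in electronic energy in the gas phase.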